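A: The bonds to make and break, as read off `CC[S+:5]([CH2:1][CH3:3])[CH-:7]c1ccccc1Cl>>[CH2:3]=[CH2:1].CC[S:5][CH2:7]c1ccccc1Cl`: H3-C7 forms, H3-C3 breaks and C1-S5 breaks.

B: Where does each of those atoms start?

A: S5 carries the formal positive charge and holds two ethyl groups and C7. C7 carries the formal negative charge and bears a benzene ring with a chlorine atom next to the point of attachment. C1 and C3 belong to one of the ethyl groups: C1 sits on sulfur, and C3 is the methyl end, with H3 on it.

B: And what is left once those three bonds have changed?

A: C3-C1 rises to a double bond, and that carbon pair leaves as `[CH2:3]=[CH2:1]`. S5 stays on C7, which now holds the former H3, and the other product is `CCSCc1ccccc1Cl`.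

B: Give the step its name.

A: The step drawn here, read from left to right, is an alpha',beta elimination of a free sulfonium ylide over five centres, the ylide carbon taking the beta hydrogen, giving an alkene and a sulfide.

B: Which structures are we working on?

A: One set: the saddle point and the minima on both sides were optimised at B3LYP-D3(BJ)/def2-SVP. Every other level is a single point on those geometries.

B: Then the questions are open. How high is the barrier at the geometry's own level, what does each other level give for this saddle point, and what is the reaction energy at each?

A: We need the convention in place. The setting, unless another is named: electronic energy, B3LYP-D3(BJ)/def2-SVP, the gas phase, with a barrier measured from the reactant at its lowest located minimum. For the geometry's own level, the saddle point has a barrier of 13.6 kcal/mol at B3LYP-D3(BJ)/def2-SVP in the gas phase, in electronic energy, above the reactant at its lowest located minimum.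

B: And the first single point?

A: That calculation gives a barrier of 14.8 kcal/mol at B3LYP/def2-SVP//B3LYP-D3(BJ)/def2-SVP in the gas phase, in electronic energy, above the reactant at its lowest located minimum.

B: The next one, on the same structures?

A: Here the saddle point has a barrier of 16.1 kcal/mol at PBE0-D3(BJ)/def2-SVP//B3LYP-D3(BJ)/def2-SVP in the gas phase, in electronic energy, above the reactant at its lowest located minimum.

B: And the remaining level?

A: The last single point comes out with a barrier of 19.8 kcal/mol at PBE0-D3(BJ)/def2-TZVP//B3LYP-D3(BJ)/def2-SVP in the gas phase, in electronic energy, above the reactant at its lowest located minimum.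

B: Now the reaction energies, in the same order of levels.

A: The geometry's own level has a reaction energy of -19.5 kcal/mol at B3LYP-D3(BJ)/def2-SVP in the gas phase, in electronic energy, between the separate, relaxed molecules of the two sides. The first single point has a reaction energy of -23.4 kcal/mol at B3LYP/def2-SVP//B3LYP-D3(BJ)/def2-SVP in the gas phase, in electronic energy, between the separate, relaxed molecules of the two sides. The next has a reaction energy of -14.2 kcal/mol at PBE0-D3(BJ)/def2-SVP//B3LYP-D3(BJ)/def2-SVP in the gas phase, in electronic energy, between the separate, relaxed molecules of the two sides. The last has a reaction energy of -11.5 kcal/mol at PBE0-D3(BJ)/def2-TZVP//B3LYP-D3(BJ)/def2-SVP in the gas phase, in electronic energy, between the separate, relaxed molecules of the two sides.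

B: Back to the saddle point. How far does each barrier stand from the one at the geometry's own level, taken in that order?

A: For the first single point, in electronic energy in the gas phase, the change from B3LYP-D3(BJ)/def2-SVP to B3LYP/def2-SVP//B3LYP-D3(BJ)/def2-SVP raises the barrier, counted from the reactant at its lowest located minimum, by 1.2 kcal/mol.

B: The second?

A: There, in electronic energy in the gas phase, the change from B3LYP-D3(BJ)/def2-SVP to PBE0-D3(BJ)/def2-SVP//B3LYP-D3(BJ)/def2-SVP raises the barrier, counted from the reactant at its lowest located minimum, by 2.5 kcal/mol.

B: And the third?

A: For the third, in electronic energy in the gas phase, the change from B3LYP-D3(BJ)/def2-SVP to PBE0-D3(BJ)/def2-TZVP//B3LYP-D3(BJ)/def2-SVP raises the barrier, counted from the reactant at its lowest located minimum, by 6.2 kcal/mol.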